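Question: what does each of the two orientations of the azide `CS(=O)(=O)[N:5]=[N+:7]=[N-:8]` on the alkene `CNC(=O)[CH:9]=[CH2:4]` form, and how do their transition states and barriers compare?

Both paths start from these same two molecules and differ in which azide nitrogen goes to which alkene carbon. The azide chain runs N5, N7, N8: N5 carries the methylsulfonyl group and N8 is the terminal nitrogen. On the alkene, C9 carries the amide group and C4 is the methylene end.

The path called substituted carbon at substituted nitrogen is drawn as `CS(=O)(=O)[N:5]=[N+:7]=[N-:8].CNC(=O)[CH:9]=[CH2:4]>>CNC(=O)[C@H:9]1[N:5](S(C)(=O)=O)[N:7]=[N:8][CH2:4]1`. On it N5-C9 forms and N8-C4 forms, which closes the ring of `CNC(=O)[C@@H:9]1[CH2:4][N:8]=[N:7][N:5]1S(C)(=O)=O`. There N5 is bonded to C9, and the methylsulfonyl and amide groups stand on neighbouring ring atoms. The path called substituted carbon at terminal nitrogen joins the same atoms crosswise: N5-C4 forms and N8-C9 forms, which closes the ring of `CNC(=O)[C@@H:9]1[CH2:4][N:5](S(C)(=O)=O)[N:7]=[N:8]1`. There C4 lies between N5 and C9, and the two groups stand one ring atom apart. In both products the ring has five atoms, N5, N7, N8, C4 and C9, and on both paths N5-N7 drops to a single bond, as does the alkene double bond between C9 and C4.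

Three questions stay open. How long are the new bonds at each transition state? How high is each barrier? What differs in the charges on the reacting atoms?

By bond order is meant the Wiberg bond order in the IAO basis, by charge the IAO charge, at B3LYP-D3(BJ)/def2-SVP. The reacting atoms form a ring of five atoms at the transition state of each path, and on each path the structure is s-cis, the oxygen of the non-reacting carbonyl group on C9 lying on the same side of its bond to C9 as the double bond between C9 and C4.

Now the new bonds, one path at a time. N5-C9 at the transition state of the substituted carbon at substituted nitrogen path, 2.19 Å, is longer than N8-C4, 2.03 Å. Turning to the other orientation, N8-C9 at the transition state of the substituted carbon at terminal nitrogen path, 2.24 Å, is longer than N5-C4, 2.05 Å. As for the position along the reaction path, the transition state is early in both paths.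

Next come the energies. Unless something else is named, barriers are counted from the separated molecules and given in electronic energy, in the gas phase, at ωB97M-V/def2-TZVP//B3LYP-D3(BJ)/def2-SVP. From the two structures to the two barriers: the barrier in electronic energy above the separated molecules at ωB97M-V/def2-TZVP//B3LYP-D3(BJ)/def2-SVP in the gas phase on the substituted carbon at substituted nitrogen path, 14.3 kcal/mol, and that on the substituted carbon at terminal nitrogen path, 14.5 kcal/mol, are about the same. Put as a gap, the barrier in electronic energy above the separated molecules at ωB97M-V/def2-TZVP//B3LYP-D3(BJ)/def2-SVP in the gas phase of the substituted carbon at terminal nitrogen path and that of the substituted carbon at substituted nitrogen path lie 0.2 kcal/mol apart, which counts as about the same. For a verdict on the two paths, the substituted carbon at substituted nitrogen path and the substituted carbon at terminal nitrogen path lie too close to name a winner.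

What differs between the two transition states? Start with the nitrogen that carries the methylsulfonyl group: the charge on N5 at the transition state of the substituted carbon at substituted nitrogen path, -0.45 e, is more negative than that at the transition state of the substituted carbon at terminal nitrogen path, -0.42 e. At the terminal nitrogen, the charge on N8 at the transition state of the substituted carbon at substituted nitrogen path, -0.11 e, and that at the transition state of the substituted carbon at terminal nitrogen path, -0.13 e, are about the same. The alkene carbons carry -0.14 e on C9 at the transition state of the substituted carbon at substituted nitrogen path and -0.25 e on C4. On the other orientation they carry -0.22 e on C9 at the transition state of the substituted carbon at terminal nitrogen path and -0.20 e on C4.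

The two ring products remain. For them, the reaction energy in electronic energy between the separate, relaxed molecules of the two sides at ωB97M-V/def2-TZVP//B3LYP-D3(BJ)/def2-SVP in the gas phase on the substituted carbon at terminal nitrogen path, -30.7 kcal/mol, is higher than that on the substituted carbon at substituted nitrogen path, -32.5 kcal/mol. A second pair of barriers comes from the geometry calculations, starting with a barrier on the substituted carbon at substituted nitrogen path of 5.8 kcal/mol in electronic energy above the separated molecules at B3LYP-D3(BJ)/def2-SVP in the gas phase. The other member of that pair is a barrier on the substituted carbon at terminal nitrogen path of 6.8 kcal/mol in electronic energy above the separated molecules at B3LYP-D3(BJ)/def2-SVP in the gas phase.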